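Look at the two molecules as drawn before you think about any energy. The first is `CC[C:7](=[CH2:2])[CH:6]=[O:3]`. Its chain of reacting atoms runs C2, C7, C6, O3: a methylene end at C2, then C7, which carries an ethyl group, then the aldehyde carbon C6 with its oxygen O3. The second is `C1[CH:5]=[CH:8]1`, a ring of three carbons in which C5 and C8 share the double bond and the third carbon is a methylene group. The product is `CC[C:7]1=[CH:6][O:3][C@H:8]2C[C@H:5]2[CH2:2]1`.

Which bonds must change? C2-C5 forms and O3-C8 forms. Inside the chain, C2-C7 drops to a single bond, C6-O3 drops to a single bond, and C7-C6 rises to a double bond. In the small ring, C5-C8 drops to a single bond. The reacting atoms make a ring of six at the transition state, and the path followed here is the endo one.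

What would you say from the drawings alone? The forecaster reasoned that both new bonds would close through a single saddle, and it reasoned that no intermediate would appear between them. The forecaster thought the two contacts differ in character, so it expected the carbon-carbon bond to change before the carbon-oxygen bond. The forecaster argued that the three-membered ring is highly reactive, so the barrier should be moderate. The forecaster judged that the new bonds would be only partly made at the saddle, and it guessed a central transition state.

Now walk the path with me. Two conventions come at the start: energies are given in electronic energy at B3LYP-D3(BJ)/def2-SVP in the gas phase, unless something else is named, and a barrier is counted from the complex of the two partners. Also, the bond orders are of Wiberg's kind, in the IAO basis and the charges are IAO charges.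

Where do the two pairs of atoms stand on the way up? Watch the two new contacts: 25% into the stretch of the path in which the bonds change, the electronic energy at B3LYP-D3(BJ)/def2-SVP in the gas phase stands at 8.5 kcal/mol above the complex of the two partners; C2-C5 is 2.31 Å long (bond order 0.22), O3-C8 is 2.38 Å long (0.13).

How high is the top? The calculation finds a barrier of 9.7 kcal/mol in electronic energy above the complex of the two partners at B3LYP-D3(BJ)/def2-SVP in the gas phase. On the same geometry the second method returns a barrier of 14.4 kcal/mol in electronic energy above the complex of the two partners at ωB97M-V/def2-TZVP//B3LYP-D3(BJ)/def2-SVP in the gas phase. On the height, the blind forecast of 15.0 kcal/mol for the barrier in electronic energy above the complex of the two partners at B3LYP-D3(BJ)/def2-SVP in the gas phase lies 5.3 kcal/mol over the calculated value.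

And where on the path does that top sit? The blind forecast that the transition state would be central does not hold: judged by how far the bond changes have come, the transition state is early.

Next, go past the saddle and look again at the same two contacts on the product side: 77% into the stretch of the path in which the bonds change, the electronic energy at B3LYP-D3(BJ)/def2-SVP in the gas phase stands at 15.9 kcal/mol below the complex of the two partners; C2-C5 is 1.62 Å long (bond order 0.92), O3-C8 is 1.87 Å long (0.68).

Does anything interrupt the way down? As to the form of the path, the blind forecast that the path would run in one stage holds: the path runs in one stage.

One question is left, the sequence of the two new bonds. The forecast that C2-C5 would change before O3-C8 along the path has the numbers leaning for it: they put C2-C5 ahead, though not by enough on every measure for a firm call.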